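Let us put the two starting molecules on the board, `Cl[C:8]#[N+:6][N-:9]c1ccccc1` and `COC[CH:2]=[CH2:4]`, and read them slowly. In the chlorine compound we have a chain of three atoms: C8 carries the chlorine and is joined to N6, N6 is joined to N9, and N9 carries the phenyl ring. N6 bears the formal positive charge and N9 the formal negative one. In the alkene, C2 carries the methoxymethyl group and one hydrogen, and C4 is the methylene end.

Both ends of the chain have to bond to the alkene, and a ring of five atoms closes. N6 stays in the middle of the chain and takes no new bond. There are two ways to pair the ends, and that is our fork.

One pairing is drawn as `Cl[C:8]#[N+:6][N-:9]c1ccccc1.COC[CH:2]=[CH2:4]>>COC[C@H:2]1[N:9](c2ccccc2)[N:6]=[C:8](Cl)[CH2:4]1`. Here C8-C4 forms and N9-C2 forms. Walking round the new ring we pass C2, N9, N6, C8 and C4, and the carbon with the methoxymethyl group is bonded to nitrogen. We call this the substituted carbon at nitrogen path.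

The other pairing is `Cl[C:8]#[N+:6][N-:9]c1ccccc1.COC[CH:2]=[CH2:4]>>COC[C@@H:2]1[C:8](Cl)=[N:6][N:9](c2ccccc2)[CH2:4]1`. Here C8-C2 forms and N9-C4 forms. Now the walk round the ring passes C2, C8, N6, N9 and C4, and the carbon with the methoxymethyl group is bonded to the chlorine-bearing carbon. This is the substituted carbon at carbon path.

On both paths two bonds form, C8-N6 drops from a triple to a double bond and C2-C4 drops to a single bond. The chlorine stays on C8 and the phenyl ring stays on N9. The paths differ only in which alkene carbon meets which end of the chain.

That leaves some open questions. How far have the new bonds come at each transition state? How high is each barrier? Which pairing has the lower one?

Progress along a bond needs a measure, and here the bond orders are of Wiberg's kind, in the IAO basis, at B3LYP-D3(BJ)/def2-SVP.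

Take the substituted carbon at nitrogen path. The five reacting atoms form a ring at its transition state. The optimised structure has C8-C4 at 2.41 Å and N9-C2 at 2.65 Å at the transition state of the substituted carbon at nitrogen path. How far have these two bonds come? The two forming bonds have made 15% of their change in bond order on average.

Now we walk along the other path in the same way. Here the calculation places C8-C2 at 2.40 Å and N9-C4 at 2.51 Å at the transition state of the substituted carbon at carbon path. And how far have this pair come? The two forming bonds have made 18% of their change in bond order on average.

Now the energies go on the board. Unless the sentence names something else, read every energy as electronic energy at ωB97M-V/def2-TZVP on geometries from B3LYP-D3(BJ)/def2-SVP in the gas phase and every barrier as measured from the separated molecules.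

Both paths begin from the same two molecules. How high is each barrier? In the calculation, going from the substituted carbon at nitrogen path to the substituted carbon at carbon path raises the barrier in electronic energy above the separated molecules at ωB97M-V/def2-TZVP//B3LYP-D3(BJ)/def2-SVP in the gas phase by 1.7 kcal/mol, from 1.2 kcal/mol to 2.9 kcal/mol. What does that mean for our fork? The substituted carbon at nitrogen path is favoured over the substituted carbon at carbon path, of the paths computed.

What sets the two transition states apart? We take it one question at a time, beginning with where they stand along their paths. The transition state is early in both paths. Does one pair of new bonds stand further along than the other? The mean share of their change in bond order that the two forming bonds have made at the transition state of the substituted carbon at nitrogen path, 15%, and that at the transition state of the substituted carbon at carbon path, 18%, are about the same. And how evenly do the two new bonds of each pair grow? The synchronicity at the transition state of the substituted carbon at carbon path, 0.93, is larger than that at the transition state of the substituted carbon at nitrogen path, 0.80.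

What of the two products, each with its ring of five atoms? For those, the calculation has it that the reaction energy in electronic energy between the separate, relaxed molecules of the two sides at ωB97M-V/def2-TZVP//B3LYP-D3(BJ)/def2-SVP in the gas phase on the substituted carbon at nitrogen path, -77.9 kcal/mol, is lower than that on the substituted carbon at carbon path, -76.7 kcal/mol.

One line remains for the board, and it sets the barriers from the method that gave us the geometries beside the ones we already have. Computed that way, the barrier in electronic energy above the separated molecules at B3LYP-D3(BJ)/def2-SVP in the gas phase on the substituted carbon at nitrogen path, -3.4 kcal/mol, is lower than that on the substituted carbon at carbon path, -0.8 kcal/mol.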